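Which bonds change between which atoms in the step `C[C@@H:7]1[CH:1]=[C:8](C(F)(F)F)[CH2:5][S:6]1(=O)=O>>C/[CH:7]=[CH:1]/[C:8](C(F)(F)F)=[CH2:5].O=[S:6]=O`, and what barrier does the calculation give for it?

The reactant `C[C@@H:7]1[CH:1]=[C:8](C(F)(F)F)[CH2:5][S:6]1(=O)=O` carries a methyl group and a hydrogen on C7, a hydrogen on C1, a trifluoromethyl group on C8, two hydrogens on C5 and two doubly bonded oxygens on S6. As drawn, from left to right, this step is a cheletropic loss of sulfur dioxide from a 3-sulfolene to a diene.

S6 stands between C7 and C5, and the ring of five atoms runs on from C7 through C1 and C8 to C5, with the double bond between C1 and C8. C7 is a stereocentre. Of the two bonds at S6 that join it to carbon, C7-S6 ends at the carbon with the methyl group and C5-S6 at the methylene carbon. Both C7-S6 and C5-S6 break in this step, and S6 leaves with its two oxygens as `O=S=O`. C7-C1 rises to a double bond, C8-C5 rises to a double bond, and C1-C8 drops to a single bond. The diene `[CH2:5]=[C:8](/[CH:1]=[CH:7]/C)C(F)(F)F` is drawn with the methyl group and C8 trans across C7-C1, and C5 is its methylene end.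

A barrier is counted from the reactant at its lowest located minimum; a solvent model enters by single points alone, on the geometries optimised in the gas phase; barriers are told in electronic energy, at B3LYP-D3(BJ)/def2-SVP. For this step the calculation gives a barrier of 20.1 kcal/mol in the gas phase and of 20.6 kcal/mol in a conductor-like polarizable continuum model of toluene: the change of medium shifts the barrier by +0.5 kcal/mol. Looking at all 494 counted steps of this class, a median shift of +0.7 kcal/mol is found, and a span of +0.1 kcal/mol to +1.2 kcal/mol for eight of ten; this step is one of the counted; it lies within that span. If a further step of this class is in question, to get the barrier in the conductor-like model of toluene, add 0.7 kcal/mol to the one in the gas phase; the margin on that is 0.6 kcal/mol, the farthest that the span runs from its median; the margin speaks of the shift alone and leaves open whether the continuum model is right; more than half of the median shift is margin here (0.6 kcal/mol of 0.7 kcal/mol): the direction carries to a further step, the size much less so. On the present step 20.1 kcal/mol plus 0.7 kcal/mol comes out at 20.8 kcal/mol, and the calculation in the conductor-like model of toluene has 20.6 kcal/mol, and that leaves 0.2 kcal/mol, inside the margin; with nothing added the gap would be 0.5 kcal/mol. With the geometries unchanged, a better level, ωB97M-V/def2-TZVP, gives this step a gas-phase barrier of 33.3 kcal/mol.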